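Let us put the step on the board, `Fc1ccccc1[C:8]#[N+:9][S-:1].C/[CH:3]=[CH:2]\C=O>>C[C@@H:3]1[C:8](c2ccccc2F)=[N:9][S:1][C@@H:2]1C=O`, and read the groups off the drawing. C8 carries a phenyl ring with fluorine on the ring carbon next to the point of attachment. C8 is joined to N9, and N9 to S1; N9 bears the formal positive charge and S1 the formal negative one. On the other partner, C3 carries a methyl group, and C2 carries an aldehyde group.

Now we compare the two sides of the drawing. Two bonds form, C8-C3 and S1-C2. C3-C2 drops to a single bond, and C8-N9 is drawn as a triple bond on the left and a double bond on the right. The product ring has five atoms: C3, C8, N9, S1 and C2. As drawn, from left to right, this step is a 1,3-dipolar cycloaddition of a nitrile sulfide to an alkene.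

The calculation finds a saddle point in which the aldehyde's carbonyl group is s-cis to the reacting double bond. That saddle point and the minima on both sides are optimised at B3LYP-D3(BJ)/def2-SVP in gas phase, and every other level here is a single point on those structures. The level is B3LYP-D3(BJ)/def2-SVP in the gas phase and the energies are given in electronic energy, unless something else is named; a barrier is counted from the separated molecules. What does each of the other levels do to the barrier of this one saddle point? And where does each level place it?

We begin with a new basis set alone, and in electronic energy in the gas phase, the change from B3LYP-D3(BJ)/def2-SVP to B3LYP-D3(BJ)/6-31G(d)//B3LYP-D3(BJ)/def2-SVP moves the barrier, counted from the separated molecules, by 0.3 kcal/mol, which counts as about the same. Next we take a new functional on the original basis set, and in electronic energy in the gas phase, the change from B3LYP-D3(BJ)/def2-SVP to PBE0-D3(BJ)/def2-SVP//B3LYP-D3(BJ)/def2-SVP moves the barrier, counted from the separated molecules, by 0.5 kcal/mol, which counts as about the same. We keep that functional and turn to another basis set, and in electronic energy in the gas phase, the change from B3LYP-D3(BJ)/def2-SVP to PBE0-D3(BJ)/def2-TZVP//B3LYP-D3(BJ)/def2-SVP raises the barrier, counted from the separated molecules, by 1.5 kcal/mol. For the last level we return to the original basis set with a third functional, and in electronic energy in the gas phase, the change from B3LYP-D3(BJ)/def2-SVP to ωB97X-D/def2-SVP//B3LYP-D3(BJ)/def2-SVP raises the barrier, counted from the separated molecules, by 4.2 kcal/mol.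

Now for the barriers themselves. Keeping the structures of the saddle point and of the minima on both sides as B3LYP-D3(BJ)/def2-SVP gave them, the barrier in electronic energy above the separated molecules in the gas phase is 2.5 kcal/mol at B3LYP-D3(BJ)/def2-SVP, 2.8 kcal/mol at B3LYP-D3(BJ)/6-31G(d), 2.0 kcal/mol at PBE0-D3(BJ)/def2-SVP, 4.0 kcal/mol at PBE0-D3(BJ)/def2-TZVP and 6.6 kcal/mol at ωB97X-D/def2-SVP.

What separates the two sides of the drawing in energy? The step from left to right comes with a reaction energy in electronic energy between the separate, relaxed molecules of the two sides at B3LYP-D3(BJ)/def2-SVP in the gas phase that comes to -38.8 kcal/mol. The single points in the same order begin with a reaction energy in electronic energy between the separate, relaxed molecules of the two sides at B3LYP-D3(BJ)/6-31G(d)//B3LYP-D3(BJ)/def2-SVP in the gas phase that comes to -40.0 kcal/mol. Then we have a reaction energy in electronic energy between the separate, relaxed molecules of the two sides at PBE0-D3(BJ)/def2-SVP//B3LYP-D3(BJ)/def2-SVP in the gas phase that comes to -47.8 kcal/mol. The next entry is a reaction energy in electronic energy between the separate, relaxed molecules of the two sides at PBE0-D3(BJ)/def2-TZVP//B3LYP-D3(BJ)/def2-SVP in the gas phase that comes to -47.0 kcal/mol. The list closes with a reaction energy in electronic energy between the separate, relaxed molecules of the two sides at ωB97X-D/def2-SVP//B3LYP-D3(BJ)/def2-SVP in the gas phase that comes to -46.1 kcal/mol.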